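How high is the barrier of the step `Br/[CH:3]=[CH:8]/[CH:7]=[CH2:5].O=C1OCC[C:1]1=[CH2:6]>>O=C1OCC[C@@:1]12[C@@H:3](Br)[CH:8]=[CH:7][CH2:5][CH2:6]2`, and on what does that figure depend?

In the diene `[CH2:5]=[CH:7]/[CH:8]=[CH:3]/Br`, a bromine sits on the chain end C3, which is doubly bonded to C8, while the other end, C5, is a plain methylene doubly bonded to C7. In the five-membered lactone `[CH2:6]=[C:1]1CCOC1=O`, C1 is bonded to the ring's carbonyl carbon and carries C6 as an exocyclic methylene. Two bonds form, C5-C6 and C3-C1. C7-C8 rises to a double bond, while C5-C7, C8-C3 and C6-C1 each drop to a single bond.

The step drawn here, read from left to right, is a Diels-Alder reaction.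

The forecaster reasoned that the bromine would make the diene mildly less electron-rich. It reasoned that the diene would have to adopt its less stable cisoid shape, and it expected both effects to raise the barrier above that of an unsubstituted diene with a simple acrylate-type partner.

Unless something else is named, an energy here is an electronic energy at ωB97M-V/def2-TZVP on geometries from B3LYP-D3(BJ)/def2-SVP in the gas phase and a barrier is counted from the separated molecules. The path computed for this step runs through the endo saddle point, though the exo one is lower in energy. The calculation arrives at a barrier that comes to 18.1 kcal/mol in electronic energy above the separated molecules at ωB97M-V/def2-TZVP//B3LYP-D3(BJ)/def2-SVP in the gas phase. The blind forecast of 22.0 kcal/mol for the barrier in electronic energy above the separated molecules at ωB97M-V/def2-TZVP//B3LYP-D3(BJ)/def2-SVP in the gas phase lies 3.9 kcal/mol over the calculated value.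

Zero-point energy is the vibrational energy that a molecule keeps even at absolute zero. Next comes a barrier that comes to 19.9 kcal/mol in electronic energy with zero-point energy above the separated molecules at ωB97M-V/def2-TZVP//B3LYP-D3(BJ)/def2-SVP in the gas phase. Enthalpy brings a barrier that comes to 19.1 kcal/mol in enthalpy above the separated molecules at ωB97M-V/def2-TZVP//B3LYP-D3(BJ)/def2-SVP in the gas phase. Free energy then brings a barrier that comes to 33.3 kcal/mol in free energy (harmonic, 1 atm) above the separated molecules at ωB97M-V/def2-TZVP//B3LYP-D3(BJ)/def2-SVP in the gas phase. A separate treatment of the low modes yields a barrier that comes to 34.0 kcal/mol in free energy (low modes after Grimme, 1 atm) above the separated molecules at ωB97M-V/def2-TZVP//B3LYP-D3(BJ)/def2-SVP in the gas phase. The standard state comes in next, with a barrier that comes to 31.4 kcal/mol in free energy (harmonic, 1 M) above the separated molecules at ωB97M-V/def2-TZVP//B3LYP-D3(BJ)/def2-SVP in the gas phase and a barrier that comes to 32.1 kcal/mol in free energy (low modes after Grimme, 1 M) above the separated molecules at ωB97M-V/def2-TZVP//B3LYP-D3(BJ)/def2-SVP in the gas phase.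

The same saddle point also stands at a barrier that comes to 21.5 kcal/mol in electronic energy above the complex of the two partners at ωB97M-V/def2-TZVP//B3LYP-D3(BJ)/def2-SVP in the gas phase. The same zero carries a barrier that comes to 24.9 kcal/mol in free energy (low modes after Grimme, 1 M) above the complex of the two partners at ωB97M-V/def2-TZVP//B3LYP-D3(BJ)/def2-SVP in the gas phase. Counted from the complex of the two partners the barrier in electronic energy at B3LYP-D3(BJ)/def2-SVP in the gas phase is 5.1 kcal/mol higher than counted from the separated molecules. One caution: in a basis of this size each partner borrows the other's basis functions once the two are close, which lowers the complex and the transition state by a few kcal/mol against the separated molecules (basis-set superposition).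

The path leads to the spiro product `O=C1OCC[C@]12CCC=C[C@@H]2Br`. For the reaction energy, the forecaster reasoned that trading two pi bonds for two sigma bonds would be downhill. It expected the new spiro quaternary centre beside the bromine-bearing carbon to hold back some of that gain, and it expected the loss of conjugation in both partners to do the same.

The step has a -37.1 kcal/mol reaction energy in electronic energy between the minima at the two ends of the path at ωB97M-V/def2-TZVP//B3LYP-D3(BJ)/def2-SVP in the gas phase. The same minima show a -33.7 kcal/mol reaction energy in electronic energy between the minima at the two ends of the path at B3LYP-D3(BJ)/def2-SVP in the gas phase. The two sides show a -46.7 kcal/mol reaction energy in electronic energy between the separate, relaxed molecules of the two sides at ωB97M-V/def2-TZVP//B3LYP-D3(BJ)/def2-SVP in the gas phase. The blind forecast of -38.0 kcal/mol for the reaction energy in electronic energy between the separate, relaxed molecules of the two sides at ωB97M-V/def2-TZVP//B3LYP-D3(BJ)/def2-SVP in the gas phase lies 8.7 kcal/mol over the calculated value.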